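The reactant `O=[N+]([O-])[C:3](=[CH2:4])[CH2:1][CH2:9][C:7]([N+](=O)[O-])=[CH2:5]` is a chain of six carbon atoms with a double bond at each end. C3 and C7 each carry a nitro group, and each is joined by a double bond to a terminal methylene carbon, C4 on one side and C5 on the other. Two saturated methylene carbons, C1 and C9, link C3 to C7. The product `O=[N+]([O-])[C:3]([CH2:4][CH2:5][C:7]([N+](=O)[O-])=[CH2:9])=[CH2:1]` has the same constitution as the reactant, but the atoms have exchanged their roles. C4-C5 forms between the two former alkene ends. C1-C9 breaks in the middle of the chain. C3-C1 rises to a double bond and C9-C7 rises to a double bond, whereas C4-C3 drops to a single bond and C7-C5 drops to a single bond. The nitro groups stay on C3 and C7 throughout and sit on neither end of the forming or the breaking bond. At the transition state the reacting atoms C1, C3, C4, C5, C7 and C9 form a ring of six atoms, and its shape is a chair.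

The drawn structures leave several questions open. How high is the barrier? Where on the path does the transition state lie? Do the new bond and the old bond change together, or one after the other?

Two conventions are needed for following the path. On energies, unless something else is named, an energy here is an electronic energy at B3LYP-D3(BJ)/def2-SVP in the gas phase, and a barrier is counted from the minimum at the reactant end of the path. On bonding, the bond orders are of Wiberg's kind, in the IAO basis.

The path is followed from the reactant end, and the things to watch in the molecule are the gap between the methylene ends C4 and C5 and the length of the central link between C1 and C9. On the way up to the saddle point, 25% into the stretch of the path in which the bonds change, the electronic energy at B3LYP-D3(BJ)/def2-SVP in the gas phase stands at 16.9 kcal/mol above the minimum at the reactant end of the path; C4-C5 is 2.18 Å long (bond order 0.24), C1-C9 is 1.62 Å long (0.88).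

The next thing to ask is where the top of the path stands. In the calculation, the transition state comes at 50% of the stretch of the path in which the bonds change. The height of the saddle point comes out as a barrier in electronic energy above the minimum at the reactant end of the path at B3LYP-D3(BJ)/def2-SVP in the gas phase that comes to 22.9 kcal/mol. A single-point energy on the same geometries gives a barrier in electronic energy above the minimum at the reactant end of the path at ωB97M-V/def2-TZVP//B3LYP-D3(BJ)/def2-SVP in the gas phase that comes to 30.1 kcal/mol.

Beyond the saddle point the same two distances are looked at again, now on the product side of the path. There, 74% into the stretch of the path in which the bonds change, the electronic energy at B3LYP-D3(BJ)/def2-SVP in the gas phase stands at 16.9 kcal/mol above the minimum at the reactant end of the path; C4-C5 is 1.62 Å long (bond order 0.88), C1-C9 is 2.18 Å long (0.24).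

What remains is the question of sequence, which is settled by how each of the two bonds progresses through its own change. As computed, C4-C5 reaches half of its change at 39% of the stretch of the path in which the bonds change, while C1-C9 reaches half of its change at 61% of that stretch. As for the sequence, along the path C1-C9 lags behind C4-C5.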